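A: Take the step as drawn: `C[C@@]1(O)C=CN(C(=O)C1(F)F)[C@@H:9]1O[C@H](CO)[C@@H](O)C1.c1cc2c(cc1)C(=O)[N:5](C2=O)[O:6]>>C1(F)(C(N([C:9]2C[C@@H]([C@H](O2)CO)O)C=C[C@@]1(C)O)=O)F.c12c(C([N:5](C2=O)[OH:6])=O)cccc1`. C9 carries H9, a ring oxygen, a ring methylene group and the base nitrogen. That nitrogen also bears a carbonyl carbon and an alkene carbon. On the other partner, N5 carries O6 and two carbonyl groups.

B: Which bonds change?

A: C9-H9 breaks and H9-O6 forms. The reaction is a hydrogen atom transfer to the phthalimide N-oxyl radical.

B: What would one expect from those groups at C9?

A: The forecaster reasoned that the ring oxygen and the nitrogen could each donate a lone pair into the developing radical. That should weaken the carbon-hydrogen bond. The forecaster reasoned that help from the nitrogen should be limited, since its lone pair would be tied up in the amide carbonyl and the alkene.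

B: And the height of the barrier?

A: The radical should flatten as it forms, at some cost in the sugar ring. Zero-point loss of the stretching mode should lower the barrier, while tightening into a nearly linear arrangement should raise the free energy.

B: What shape would the transition state have?

A: The hydrogen should sit near the centre, with both bonds stretched well beyond their normal lengths. The forecaster reasoned that the forming bond should be the shorter of the two, since an oxygen-hydrogen bond should be intrinsically shorter than a carbon-hydrogen bond.

B: Then give me the reference lengths from the calculation.

A: It has C9-H9 measuring 1.10 Å in the path's first minimum and H9-O6 at 0.98 Å at the product end.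

B: And the saddle point?

A: The optimised structure has lengths of 1.26 Å for H9-O6 and 1.29 Å for C9-H9 at the saddle point. The forecast of 1.21 Å for H9-O6 lay 0.05 Å too short. The forecast of 1.30 Å for C9-H9 lay 0.01 Å too long.

B: What about N5-O6, the bond next to the new one?

A: The computed values are N5-O6 at 1.25 Å at the reactant end, N5-O6 at 1.33 Å at the saddle and N5-O6 at 1.36 Å at the path's product end.

B: Now the energies.

A: The zero is the two partners' complex, with gas-phase free energy (Grimme's treatment of low modes, 1 atm and 298 K). The neural network potential OrbMol v2 provided the coordinates and energies. The potential was trained to match ωB97M-V/def2-TZVPD. Each electronic energy holds a correction from a small network taught on related steps at the potential's target DFT level. The step needs an activation barrier of 15.7 kcal/mol. The blind guess of 15.0 kcal/mol for the barrier turned out 0.7 kcal/mol too low. The start is one located arrangement of the partners, in one conformer, which need not be the lowest.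

B: And the products?

A: The step carries a 2.5 kcal/mol reaction energy, between the path's two minima, with the products together as one complex. Not drawn is a hydrogen bond at all three points, from a hydroxyl hydrogen that stays on its atom to a carbonyl oxygen (two bonds from N5). Not drawn is a hydrogen bond at the transition state and at the end, from H9 to a bridging oxygen. The correction enters the electronic energy only, and the thermal terms are the potential's own.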